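Begin with what the forecaster could see. It had the structures, the bonds that change, the level, the medium and the question. It had no number of the calculation: no energy, no length, no charge. You stand in the same place, so look at the step as it looked: `C1CC[CH:9]=[N+:7]([O-:4])C1.C[C:8]#[C:5]c1ncco1>>C[C:8]1=[C:5](c2ncco2)[O:4][N:7]2CCCC[C@H:9]21`.

As drawn, from left to right, this step is a 1,3-dipolar cycloaddition of a nitrone to an alkyne.

Partner A is `[O-:4][N+:7]1=[CH:9]CCCC1`, which bears O4, N7 and C9, and partner B is `C[C:8]#[C:5]c1ncco1`, which bears C5 and C8. Read the drawing with me. C9 and N7 sit in a six-membered ring, joined by a double bond, and N7 carries O4. C8 carries the methyl group, and C5 carries the oxazole ring. Two bonds form, C9-C8 and O4-C5, while C9-N7 drops to a single bond and C5-C8 drops from a triple to a double bond.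

What would you make of that with no computer? The forecaster reasoned that the oxazole ring could accept electron density. It expected the larger coefficient for nucleophilic attack to sit on C8, the carbon remote from that ring. It mistook C9 for the more nucleophilic end, which in a nitrone is the oxygen. On that premise, C9-C8 should be the better-matched pair and the more advanced bond, and O4-C5 should stay somewhat longer.

And the barrier? The forecaster thought the locked ring of partner A would help. It reasoned that the methyl group on C8 would add cost as C9 approached. It judged the activation by the oxazole ring to be moderate, not strong. From these points the forecaster inferred one figure for the barrier.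

What about the look of the transition state? The forecaster expected a strongly exothermic step, since two pi bonds would become two sigma bonds and a ring. It concluded that the transition state should be early, with both forming bonds still long.

Now open the calculation. Take the path first: the path runs in one stage.

How high is the climb? The setting, unless another is named: electronic energy, ωB97M-V/def2-TZVP//B3LYP-D3(BJ)/def2-SVP, the gas phase, with a barrier measured from the complex of the two partners. In the calculation, the barrier in electronic energy above the complex of the two partners in the gas phase, always with the saddle point and the minima on both sides as optimised at B3LYP-D3(BJ)/def2-SVP, comes to 16.1 kcal/mol at B3LYP-D3(BJ)/def2-SVP, 16.0 kcal/mol at B3LYP/6-31G(d), 19.9 kcal/mol at M06-2X/def2-TZVP, 19.4 kcal/mol at ωB97X-D/6-311+G(d,p) and 18.3 kcal/mol at ωB97M-V/def2-TZVP. The blind forecast of 16.0 kcal/mol for the barrier in electronic energy above the complex of the two partners at ωB97M-V/def2-TZVP//B3LYP-D3(BJ)/def2-SVP in the gas phase turned out 2.3 kcal/mol too low.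

What of the two ends of the path? Next comes a reaction energy that comes to -42.9 kcal/mol in electronic energy between the minima at the two ends of the path at ωB97M-V/def2-TZVP//B3LYP-D3(BJ)/def2-SVP in the gas phase.

Then look inside the transition state. Take C9-C8. You find a C9-C8 distance of 1.52 Å at the product end of the path, and the optimised structure has a C9-C8 distance of 2.16 Å at the transition state. The forecast of 2.15 Å for C9-C8 turned out 0.01 Å too short, which counts as a hit.

Turn to O4-C5, where the computed path gives an O4-C5 distance of 1.38 Å at the product end of the path and an O4-C5 distance of 2.18 Å at the transition state. The forecast of 2.35 Å for O4-C5 turned out 0.17 Å too long.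

Lengths are one measure, and electrons are another. Charges are IAO charges and bond orders are Wiberg bond orders in the IAO basis, at B3LYP-D3(BJ)/def2-SVP. Across the two partners, partner A has given up 0.08 e of charge at the transition state, and partner B has taken up 0.08 e of charge at the transition state. On the orbitals, the gap from the HOMO of partner A to the LUMO of partner B at B3LYP-D3(BJ)/def2-SVP, 4.6 eV, is smaller than the gap from the HOMO of partner B to the LUMO of partner A at B3LYP-D3(BJ)/def2-SVP, 6.0 eV.

How far have the bonds come? You read a C9-C8 bond order of 0.36 at the transition state and an O4-C5 bond order of 0.27. C9-C8 has covered 36% of the way to its product bond order, and O4-C5 has covered 26% of the way to its product bond order. The two forming bonds have made 31% of their change in bond order on average. The blind forecast that the transition state would be early holds: this is an early transition state.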